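The forecaster thought of a ring closing as soon as it saw the two structures. The drawing is `[CH:5]#[N+:7][S-:8].C[C:2](C)=[CH:6]c1ccccc1F>>C[C:2]1(C)[S:8][N:7]=[CH:5][C@H:6]1c1ccccc1F`. The step drawn here, read from left to right, is a 1,3-dipolar cycloaddition of a nitrile sulfide to an alkene. Partner A is `[CH:5]#[N+:7][S-:8]`, which bears C5, N7 and S8, and partner B is `C[C:2](C)=[CH:6]c1ccccc1F`, which bears C2 and C6.

A synthetic chemist starts by checking what is joined to what. In partner A the carbon C5 carries one hydrogen and is triply bonded to N7, and N7 carries S8 at the other end. In partner B the double bond runs between C2, which bears two methyl groups, and C6, which bears one hydrogen and a benzene ring with a fluorine beside the point of attachment. Two bonds form, C5-C6 and S8-C2. C6-C2 drops to a single bond, and C5-N7 goes from triple to double as drawn. The product is a five-membered ring of one sulfur, one nitrogen and three carbons, with the two methyl groups on the carbon next to sulfur and the aryl group on the carbon next to the ring's carbon-nitrogen double bond.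

The forecaster reasoned from the polarity of the partners and from the size of the atoms at their ends. It reasoned that C6 should be the nucleophilic end of the alkene. It reasoned that C2 and its two methyl groups should carry any positive character that developed. It expected C5 to be the electrophilic end of partner A. So it expected the C5-C6 contact to be the tighter of the two. It reasoned that a large, soft sulfur would make a long bond to carbon. S8 would also have to reach C2, the carbon due to become quaternary, so the S8-C2 distance should stay the longer contact by a clear margin. The forecaster judged sulfur dipoles of this sort to be very reactive, with small frontier-orbital gaps. It expected the substituents on the alkene to make the climb somewhat harder. It reasoned that a strongly exothermic ring closure should have an early transition state, with both forming bonds still long.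

Now for the calculation. The saddle point between the two sides carries a single imaginary frequency of 368i cm-1, and the path runs in one stage. Of the stretching of the two forming bonds in the imaginary mode, C5-C6 makes up 81%, and of the stretching of the two forming bonds in the imaginary mode, S8-C2 makes up 19%.

Take the contact between the two carbons. The optimised structure has C5-C6 at 2.20 Å at the transition state. The forecast of 2.25 Å for C5-C6 was 0.05 Å too long, which counts as a hit. Now the sulfur end, where S8 meets the carbon with the two methyl groups. That contact comes out as S8-C2 at 2.87 Å. The forecast of 2.70 Å for S8-C2 was 0.17 Å too short. For scale, the finished ring has C5-C6 at 1.52 Å at the product end of the path and S8-C2 at 1.88 Å.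

Distances are easy to picture, but a chemist also wants to know how much bonding is there. The bond orders are of Wiberg's kind, in the IAO basis and the charges are IAO charges, at B3LYP-D3(BJ)/def2-SVP. The new bonds at the saddle point stand as C5-C6 with a bond order of 0.29 at the transition state and S8-C2 with a bond order of 0.22. The old multiple bonds are there as C5-N7 with a bond order of 2.24 and C6-C2 with a bond order of 1.54. How far is that on the road to the product? C5-C6 has made 30% of its change in bond order at the transition state, and S8-C2 has made 23% of its change in bond order. The two forming bonds have made 26% of their change in bond order on average. The blind forecast that the transition state would be early holds: this is an early transition state.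

Next, the charge. Partner A has taken up 0.05 e of charge at the transition state, and partner B has given up 0.05 e of charge at the transition state. Sulfur starts with a charge of -0.10 e on S8 at the reactant end of the path and reaches a charge of -0.04 e on S8 at the transition state. On the alkene side, C6 has a charge of -0.18 e on C6 at the reactant end of the path and then a charge of -0.18 e on C6 at the transition state.

That leaves the energy. Unless something else is named, an energy here is an electronic energy at ωB97X-D/def2-TZVP on geometries from B3LYP-D3(BJ)/def2-SVP in the gas phase, and a barrier is counted from the separated molecules. Over the whole step the calculation gives a -48.2 kcal/mol reaction energy in electronic energy between the separate, relaxed molecules of the two sides at ωB97X-D/def2-TZVP//B3LYP-D3(BJ)/def2-SVP in the gas phase. The climb to the saddle point is a barrier of 11.9 kcal/mol in electronic energy above the separated molecules at ωB97X-D/def2-TZVP//B3LYP-D3(BJ)/def2-SVP in the gas phase. The blind forecast of 12.5 kcal/mol for the barrier in electronic energy above the separated molecules at ωB97X-D/def2-TZVP//B3LYP-D3(BJ)/def2-SVP in the gas phase was 0.6 kcal/mol too high, which counts as a hit.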